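Let us begin with what the forecaster could see, and what not. It had the two drawn structures, the list of bonds that change, the level and the medium, and the questions to be answered. It had no geometry, no bond order and no energy from the calculation.

We write the same two structures on the board. The reactant is `C=[C:1](C)[NH:4]/[C:2](N)=[CH:6]\C` and the product is `[H]/[N:4]=[C:2](\N)[CH:6](C)[C:1](=C)C`. In the reactant N4 is bonded to C1 and to C2. C1 carries a methyl group and a methylene group, and C2 carries an amino group and a double bond to C6, which bears a methyl group. Between the two drawings N4-C1 breaks and C1-C6 forms. C2-C6 drops to a single bond, and N4-C2 rises to a double bond. The methylene group is drawn with a double bond to C1 on both sides. The reacting atoms C1, N4, C2 and C6 form a ring of four atoms at the transition state.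

Now we retell the reasoning, before we put any number on the board. The forecaster pictured a single sigmatropic shift in a cyclic array, in which the methylene carbon on C1 would take part as well. It reasoned that the amino group on C2 would push electron density toward C6 and would make C6 ready to attack C1. It reasoned that the same donation would steady the positive character growing at C2. The forecaster concluded that the barrier should come out below that of the unsubstituted parent shift. The forecaster thought that N4-C1 would be stretched but not long, since it expected this polar bond to break somewhat ahead of the forming one. It expected C1-C6 to be the longer of the two distances. The forecaster judged the transfer of bond order to be about even, and it guessed a central transition state.

We turn to the calculation, geometry before anything else. At the saddle point it gives 1.59 Å for N4-C1 and 1.81 Å for C1-C6 at the transition state.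

Next we ask what the electrons are doing in that one picture, and we need a convention for that: the charges are IAO charges and the bond orders are of Wiberg's kind, in the IAO basis, at B3LYP-D3(BJ)/def2-SVP on the data set's geometries. For the two bonds that form and break, the calculation gives an N4-C1 bond order of 0.74 at the transition state and a C1-C6 bond order of 0.67. Beside them, on the other two sides of the ring, stand a C2-C6 bond order of 1.07 and an N4-C2 bond order of 1.47. On how far each has come: N4-C1 has made 29% of its change in bond order, and C1-C6 has made 68% of its change in bond order. C1-C6 is further along than N4-C1 at the transition state. So the forecaster's guess that N4-C1 would break somewhat ahead of the forming bond does not hold. The two forming and breaking bonds have made 48% of their change in bond order on average at the transition state. For the three atoms at the two changing bonds the calculation gives a charge of 0.17 e on C1, a charge of -0.22 e on C6 and a charge of -0.30 e on N4.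

Now we come to the height, and here too a convention goes on the board: barriers are counted from the reactant as the data set optimised it on its own; unless something else is named they are given in electronic energy, in the gas phase, at B3LYP-D3/TZVP. The RGD1 data set reports no path followed from this saddle point at a DFT level; it assigned the saddle point to this reaction with a trained classifier; the energies, at B3LYP-D3/TZVP, are the set's own, and the bond orders and charges are ours, at B3LYP-D3(BJ)/def2-SVP on the set's geometries. The data set lists this step in the opposite direction: the side told here as the reactant is the one that it lists as the product, and the barrier told here is counted from the data set's own energies of the saddle point and of that side. With that said, the calculation gives a 62.1 kcal/mol barrier in electronic energy at B3LYP-D3/TZVP in the gas phase (above the reactant as the data set optimised it on its own). For the two sides against each other it gives a reaction energy of -11.0 kcal/mol in electronic energy at B3LYP-D3/TZVP in the gas phase (between the molecules of the two sides, each as the data set optimised it on its own). For the way back it gives a 73.1 kcal/mol reverse barrier in electronic energy at B3LYP-D3/TZVP in the gas phase (above the product as the data set optimised it on its own).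

We go through the items one by one. On the barrier: the blind forecast of 28.0 kcal/mol for the barrier in electronic energy at B3LYP-D3/TZVP in the gas phase (above the reactant as the data set optimised it on its own) was 34.1 kcal/mol too low. On the length of the breaking bond: the blind forecast of 1.95 Å for N4-C1 at the transition state was 0.36 Å too long. On the length of the forming bond: the forecast of 2.25 Å for C1-C6 was 0.44 Å too long. On the position of the saddle point: the blind forecast that the transition state would be central holds: the saddle point is central.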